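`C1CC([C@H:1]2[c:3]3[cH:7][cH:11][cH:9][cH:4][c:2]3[CH2:10]2)C1>>C1CC(/[CH:1]=[c:3]2\[cH:7][cH:11][cH:9][cH:4][c:2]2=[CH2:10])C1`

`c1cc[c:2]2[c:3](c1)[C@H:1](c1ncco1)[CH2:10]2>>c1cc[c:2](=[CH2:10])/[c:3](=[CH:1]/c2ncco2)c1`

Read from left to right, both reactions drawn here are of one class: each is an electrocyclic ring opening of a cyclobutene.

The single change between the two structures is the group on C1: a cyclobutyl ring in the cyclobutyl member, an oxazol-2-yl ring in the oxazol-2-yl member. Each reactant is a benzene ring fused to a four-membered ring. The four-membered ring consists of C1, C3, C2 and C10, the six-membered ring runs through C2, C3, C7, C11, C9 and C4, and C3-C2 belongs to both rings. C10 is a methylene carbon; C1 is a stereocentre carrying one hydrogen and the varied group. The same bonds change in both members. C10-C1 is the one bond that breaks, and none forms between atoms not already joined. C10-C2 rises to a double bond, C3-C1 rises to a double bond, and C3-C2 drops to a single bond. The varied group therefore sits directly on a reacting atom: C1 loses its bond to C10. Each product has a single six-membered carbon ring, open at the former four-membered ring, with a methylene end at C10 on C2 and, on C3, the carbon C1 bearing its hydrogen and the varied group.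

Which barrier is the lower is said only for gaps over 1.0 kcal/mol; the kind of energy and the level stay the same throughout: electronic energy, at B3LYP-D3(BJ)/def2-SVP; the two barriers have one kind of zero: the reactant at its lowest located minimum; the energies in both media rest on the geometries optimised in the gas phase.

In the gas phase one finds a barrier of 39.8 kcal/mol for the cyclobutyl member and of 32.7 kcal/mol for the oxazol-2-yl member; the oxazol-2-yl member's is the lower by 7.1 kcal/mol.

The barriers in a conductor-like polarizable continuum model of toluene are 39.5 kcal/mol for the cyclobutyl member and 32.7 kcal/mol for the oxazol-2-yl member, a gap of 6.8 kcal/mol with the oxazol-2-yl member as the lower.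

Set against the gas phase, the conductor-like model of toluene moves the cyclobutyl member's barrier by -0.3 kcal/mol and the oxazol-2-yl member's by 0.0 kcal/mol; the oxazol-2-yl member's barrier less the cyclobutyl member's makes a gap of -7.1 kcal/mol before the change and of -6.8 kcal/mol after, a move of 0.3 kcal/mol.

With 177 pairs of 120 reactions of this class counted, a barrier's move has a median size of 0.1 kcal/mol, a gap's move one of 0.1 kcal/mol, and eight of ten gaps move by no more than 0.2 kcal/mol; 110 of the pairs have a gap that is called in the gas phase: in the conductor-like model of toluene the order is kept in 108 of these, turned round in none and too close to call in 2; this pair is among those counted.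

For a further pair of this class, the gap in the conductor-like model of toluene is estimated as the gap in the gas phase, plus or minus 0.2 kcal/mol in eight cases of ten; a barrier by itself moves by 0.1 kcal/mol in the median, no further than a gap (0.1 kcal/mol); none of these numbers says how accurate the continuum model is.

Worked on this pair: a move of 0.3 kcal/mol, beyond the 0.2 kcal/mol that eight of ten keep; the oxazol-2-yl member has the lower barrier in the gas phase and in the conductor-like model of toluene alike: the order holds.

How often such an estimate holds was counted on some computed cases of the class; for further cases it may hold less often.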